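A methyl group and a substituted phenyl ring are the groups that sit on the ring in the structures as drawn: `C[c:5]1[n:1][n:6](-c2cccc(OC(F)(F)F)c2)[c:4](=O)[o:2]1>>C[C:5]#[N+:1][N-:6]c1cccc(OC(F)(F)F)c1.O=[C:4]=[O:2]`.

The step drawn here, read from left to right, is a loss of carbon dioxide from a 1,3,4-oxadiazol-2(3H)-one to a nitrile imine.

What is the reactant? It is `C[c:5]1[n:1][n:6](-c2cccc(OC(F)(F)F)c2)[c:4](=O)[o:2]1`, a five-membered ring made of C5, N1, N6, C4 and O2. C5 carries the methyl group, has a double bond to N1 as drawn, and has a single bond to O2. N6 carries the phenyl ring, and that ring bears a trifluoromethoxy group at its meta position. N6 is also bonded to N1 and C4. C4 stands between N6 and O2 and carries a carbonyl oxygen outside the ring.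

Which bonds are cut? Two bonds of the ring are cut in this one step: C5-O2 breaks and N6-C4 breaks. The ring has two openings, so the five ring atoms and their groups divide into two molecules. C5, N1 and N6 stay in one of them, and C4 and O2 make up the other.

What becomes of C4? It keeps its carbonyl oxygen and stays bonded to O2. C4-O2 rises to a double bond, which gives `O=C=O`.

What is new in the other molecule? It is the open chain `C[C:5]#[N+:1][N-:6]c1cccc(OC(F)(F)F)c1`. C5-N1, a double bond as drawn in the ring, is a triple bond here. C5 now bears the methyl group and N1 alone. N1 carries a formal positive charge, and N6, bonded to N1 and the phenyl ring, carries a formal negative charge.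

B3LYP-D3(BJ)/def2-SVP, gas phase, for energies, geometries and harmonic frequencies alike; in this class one molecule passes through the saddle point, and both barriers count from the reactant at its lowest located minimum. Added here is the change in zero-point energy, the energy that a molecule's vibrations keep even at absolute zero. In electronic energy 53.8 kcal/mol, with zero-point energy 50.2 kcal/mol: this reaction's correction comes to -3.6 kcal/mol. In the 83 reactions counted for this class the median correction is -3.3 kcal/mol, four in five from -3.6 kcal/mol to -3.0 kcal/mol. What to try on a further reaction of the class: take off 3.3 kcal/mol, allow a margin of 0.3 kcal/mol; at least four cases in five stayed inside that. What the median correction gives here, 50.5 kcal/mol, misses the computed 50.2 kcal/mol by 0.3 kcal/mol: inside the margin.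

How often such an estimate holds was counted on some computed cases of the class; for further cases it may hold less often.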